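`COC(=O)[C@@]1(NC(C)=O)C[C@H:8]2[CH:1]=[CH:9][C@@H:7]1[C:2](=O)[O:3]2>>O=[C:2]=[O:3].COC(=O)[C@@]1(NC(C)=O)C[CH:8]=[CH:1][CH:9]=[CH:7]1`

`CC[C@]1(C(=O)OC)C[C@H:8]2[CH:1]=[CH:9][C@@H:7]1[C:2](=O)[O:3]2>>O=[C:2]=[O:3].CC[C@]1(C(=O)OC)C[CH:8]=[CH:1][CH:9]=[CH:7]1`

As drawn, from left to right, either reaction is a retro-Diels-Alder loss of carbon dioxide from the bicyclic adduct of a 2-pyrone and an alkene.

The bicyclic core is the same in the acetamido member and the ethyl member: two bridgehead carbons, C7 and C8, are linked by three two-atom bridges. The bridge of C9 and C1 holds a carbon-carbon double bond. The bridge of C2 and O3 is the lactone unit, with the carbonyl carbon C2 bonded to C7 and the ring oxygen O3 bonded to C8. The remaining bridge links C7 to a quaternary ring carbon, then a methylene group, then C8. In both members that quaternary carbon bears a methyl ester group.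

In each reaction two bonds break, C7-C2 and C8-O3, and no bond forms between atoms that were apart. C7-C9 rises to a double bond. C1-C8 rises to a double bond. C9-C1 drops to a single bond. O3-C2 rises to a double bond, and this unit leaves as carbon dioxide.

One group is changed. The quaternary carbon bears an acetamido group, bonded through its nitrogen, in the acetamido member, and an ethyl group in the ethyl member. That carbon is bonded directly to C7, so the changed group sits next to a reacting atom and on none.

Each member gives carbon dioxide and a cyclohexadiene, a six-membered ring with two conjugated carbon-carbon double bonds. Its quaternary carbon still bears the methyl ester group and the changed group.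

The zero of both barriers is the reactant at its lowest located minimum; the numbers compared are electronic energies in the gas phase; a gap is called only where it is larger than 1.0 kcal/mol; both levels use one set of geometries, optimised at B3LYP-D3(BJ)/def2-SVP.

The acetamido member's barrier stands at 29.0 kcal/mol and the ethyl member's at 31.6 kcal/mol at B3LYP/def2-SVP: the two lie 2.6 kcal/mol apart, and the acetamido member has the lower barrier.

The barriers at B3LYP-D3(BJ)/def2-SVP are 28.5 kcal/mol for the acetamido member and 31.2 kcal/mol for the ethyl member; the gap is 2.7 kcal/mol, and the lower barrier is the acetamido member's.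

The acetamido member's barrier moves by -0.5 kcal/mol from B3LYP/def2-SVP to B3LYP-D3(BJ)/def2-SVP, the ethyl member's by -0.4 kcal/mol: the gap (the ethyl member's barrier less the acetamido member's) goes from +2.6 kcal/mol to +2.7 kcal/mol and so moves by 0.1 kcal/mol.

Taking the counted pairs of the class together, 115 pairs of 117 reactions, 0.3 kcal/mol is the median size of a barrier's move and 0.2 kcal/mol that of a gap's; eight of ten gaps move by 0.3 kcal/mol or less; of the 28 pairs whose gap is called at B3LYP/def2-SVP, the order at B3LYP-D3(BJ)/def2-SVP is the same in 23, the reverse in none and too close to call in 5; this pair is one of those counted.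

Where a further pair of the class comes in, the gap at B3LYP-D3(BJ)/def2-SVP is usually found within 0.3 kcal/mol of the gap at B3LYP/def2-SVP; the barriers themselves move somewhat further: 0.3 kcal/mol in the median against 0.2 kcal/mol, less than twice as far; none of these numbers says how accurate either level is.

Here the gap moves by 0.1 kcal/mol, which is within the allowance of 0.3 kcal/mol; the pair's order holds: the acetamido member has the lower barrier at B3LYP/def2-SVP and at B3LYP-D3(BJ)/def2-SVP.

How often such an estimate holds was counted on some computed cases of the class; for further cases it may hold less often.

On the same geometries the more reliable ωB97M-V/def2-TZVP gives barriers of 35.6 kcal/mol for the acetamido member and 38.1 kcal/mol for the ethyl member.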